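How high is the barrier on this palladium step? Here it is, from start to end: `[Pd:3]([CH2:5][CH2:1]c1cc(F)c(N2C([C@H]3CCCCN3CC2=O)=O)cc1OC)(<-[P:4](c1c(-c2ccccc2)cccc1)(C(C)(C)C)C(C)(C)C)[Cl:6]>>[PdH:3]<-1([Cl:6])(<-[CH:1](=[CH2:5]1)c1c(OC)cc(c(c1)F)N1C(=O)[C@H]2CCCCN2CC1=O)<-[P:4](C(C)(C)C)(c1ccccc1-c1ccccc1)C(C)(C)C`. The step is a beta-hydride elimination at palladium. In the starting complex Pd3 carries a biphenylyl di-tert-butylphosphine and chloride. The source of the geometries and energies is a neural network potential named OrbMol v2. By the drawing, Pd3-H1 forms, and C1-H1 breaks; C1 joins Pd3 as part of the bound alkene. At the start H1 and C1 are held by Pd3 in an agostic contact that is not drawn. On Pd3, C5 lies opposite P4 at the start and the former H1 opposite Cl6 at the end, and no rearranged form was computed. The aryl ring on C1 carries a methoxy group next to C1, a fluorine further round and, opposite C1, a nitrogen that belongs to a fused imide ring system.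

A blind forecast came first; it had the structures, the kind of step and a remark on the starting form, and no number. The forecaster reasoned that the starting complex was already held side-on, with C1-H1 leaning into the vacant site on Pd3, so part of the cost of bringing the hydrogen to the metal had been paid, and the step looked like a short slide within a tight ring of Pd3, C5, C1 and H1 instead of a full rupture from an open alkyl. It judged that the phosphine, with its two tert-butyl groups and pendant biphenyl, kept the metal short of ligands and electron-poor enough to sustain that contact, while a hydrogen arriving away from the phosphine seemed a comfortable arrangement, though that placement was mistaken, as the vacant site lies beside the phosphine. The electron-rich aryl group on C1 was taken to help that carbon tolerate partial positive charge as the hydrogen left, and the new alkene to gain from lying alongside the ring, though twisting and crowding near the phosphine limited that benefit, and the distant imide ring was thought to matter little. From this it settled on a low barrier. It placed the hydride alkene product slightly uphill, an agostic hold and a metal-carbon bond being traded for a metal-hydrogen bond and a weaker grip on the alkene. It also pictured a late saddle, with Pd3-H1 almost fully formed and C1-H1 stretched well beyond its starting length.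

Now the calculation, beginning with the bond being made. Pd3-H1 goes from 1.55 Å in the transition state to 1.50 Å in the second minimum, and on Pd3-H1 at the saddle point the forecaster offered 1.58 Å, which is 0.03 Å too long. The bond being broken comes next. C1-H1 goes from 1.22 Å in the first minimum to 1.63 Å in the transition structure; the guess for C1-H1 at the saddle point, 1.52 Å, was 0.11 Å too short. Pd3-C1 goes from 2.30 Å in the first minimum to 2.28 Å at the transition state. Pd3-C5 runs from 2.01 Å in the first minimum to 2.12 Å in the transition state and to 2.31 Å in the second minimum. At the saddle point C5-C1 reads 1.40 Å; it is 1.47 Å in the first minimum and 1.36 Å in the second minimum. In the first minimum Pd3-P4 is 2.42 Å, at the transition state 2.35 Å, in the second minimum 2.29 Å, and Pd3-Cl6 is 2.36 Å in the first minimum, 2.41 Å at the saddle point and 2.44 Å in the second minimum.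

OrbMol v2 was fitted to ωB97M-V/def2-TZVPD, and a small network trained at that level on similar steps corrected the electronic energies. Those energies settle the opening question. Gas-phase electronic energy is meant, measured from the starting minimum. The step needs a climb of 1.7 kcal/mol to the saddle point. The path was traced from one initial conformer. For the barrier the forecast came to 5.0 kcal/mol, 3.3 kcal/mol too high. The step ends 1.2 kcal/mol below its start, and the guess of 3.0 kcal/mol for end minus start proved 4.2 kcal/mol too high. One barrier of the step, forward or back, is near the error of the method. Electronic energies contain no zero-point energy, and a hydrogen moves in this step.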